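`CC(C)([CH:3]=[O:8])[NH:4][CH:5](O)[CH3:1]`

Let us start with what stands on the board. C5 carries a hydroxyl group and a methyl group, the carbon we label C1, and C5 is also bonded to N4. N4 is a secondary nitrogen: it has one hydrogen, with C5 on one side and a quaternary carbon on the other. That quaternary carbon bears two methyl groups and the aldehyde carbon C3, whose oxygen is O8. So C5 holds oxygen and nitrogen at once, and a short chain leads from it through N4 and the quaternary carbon to the aldehyde.

Here is the reaction as drawn: `CC(C)([CH:3]=[O:8])[NH:4][CH:5](O)[CH3:1]>>CC1(C)[CH:3]([OH:8])[NH:4]1.O[CH:5]=[CH2:1]`. We read it from left to right. One molecule goes in and two come out. On the right we find `CC1(C)[NH:4][CH:3]1[OH:8]`, with a three-membered ring of the quaternary carbon, N4 and C3 and a hydroxyl group on C3, and `[CH2:1]=[CH:5]O`, the two-carbon piece made of C5 and C1 that keeps its own hydroxyl group.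

Now we count what must change. N4-C3 forms and O8-H1 forms. C1-H1 breaks and C5-N4 breaks. C3-O8 drops to a single bond, and C5-C1 rises to a double bond. So H1 travels from the methyl carbon C1 to the aldehyde oxygen O8, and N4 trades C5 for C3. At the transition state the reacting atoms form a ring of six atoms: C1, H1, O8, C3, N4 and C5.

Before we look at any number, let us hear what could be reasoned from these structures alone. The forecaster reasoned that the three-membered ring would be the most costly part to form. It reasoned that nothing on the reacting atoms would offer stabilising conjugation (a mistake, since a lone pair of the hydroxyl group on C5 can conjugate with the forming double bond), and it guessed a figure for the barrier from that. It expected the hydrogen transfer from C1 to O8 and the loosening of C5-N4 to come first. In the forecaster's view N4-C3 would form only after the transition state. That order should give a transition state resembling the products, so it would lie late. The forecaster pictured a path that would run in two stages, with the hydrogen shift and carbon-nitrogen cleavage in the first and the ring closure in the second.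

Now we take the marker and walk along the path from the reactant end. The level is B3LYP-D3(BJ)/def2-SVP in the gas phase and the energies are given in electronic energy, unless something else is named; a barrier is counted from the minimum at the reactant end of the path. Bond orders are Wiberg bond orders in the IAO basis. Four bonds get a column each on the board: N4-C3, O8-H1, C1-H1 and C5-N4. Near the start of the stretch we write down where these atoms stand. 1% into the stretch of the path in which the bonds change, the electronic energy at B3LYP-D3(BJ)/def2-SVP in the gas phase stands at 38.3 kcal/mol above the minimum at the reactant end of the path; N4-C3 is 2.26 Å long (bond order 0.09), O8-H1 is 2.00 Å long (0.02), C1-H1 is 1.09 Å long (0.93), C5-N4 is 1.67 Å long (0.89).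

We move the marker along, and we keep our eyes on two things: the nitrogen between C5 and C3, and the hydrogen H1 between C1 and O8. 51% into that stretch the energy stands at 68.6 kcal/mol; N4-C3 is 2.04 Å long (bond order 0.29), O8-H1 is 1.68 Å long (0.10), C1-H1 is 1.12 Å long (0.81), C5-N4 is 2.32 Å long (0.46). At 51% of that stretch the path is not yet at its end: the energy there lies 37.2 kcal/mol above the minimum at the product end of the path. The calculation gives a 31.4 kcal/mol reaction energy in electronic energy between the minima at the two ends of the path at B3LYP-D3(BJ)/def2-SVP in the gas phase.

Where along the stretch does the transition state lie? The transition state lies at 66% of the stretch of the path in which the bonds change. The blind forecast that the transition state would be late does not hold: judged by how far the bond changes have come, the transition state is central.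

What do the four columns say at that saddle point? At the transition state, C5-N4 is further along than C1-H1, and at the transition state, N4-C3 is further along than O8-H1.

Then the height of the climb. For the path itself we write down a barrier of 73.4 kcal/mol in electronic energy above the minimum at the reactant end of the path at B3LYP-D3(BJ)/def2-SVP in the gas phase. Next to it goes a barrier of 78.9 kcal/mol in electronic energy above the minimum at the reactant end of the path at ωB97M-V/def2-TZVP//B3LYP-D3(BJ)/def2-SVP in the gas phase. The blind forecast of 62.0 kcal/mol for the barrier in electronic energy above the minimum at the reactant end of the path at B3LYP-D3(BJ)/def2-SVP in the gas phase was 11.4 kcal/mol too low.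

Do the bonds move all at once, or does one run in front? Along the path C1-H1 lags behind C5-N4, and along the path O8-H1 lags behind C5-N4. We can put marks on the stretch for this. C5-N4 reaches half of its change at 46% of the stretch of the path in which the bonds change. C1-H1 reaches half of its change at 70% of that stretch. The blind forecast that C1-H1 would change before N4-C3 along the path has the numbers leaning against it: the bond orders near the middle of the stretch put N4-C3 ahead, though not by enough on every measure for a firm call. As for the shape of the whole path, the forecast that the path would run in two stages does not hold: the path has a single stage.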